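`C[Si](C)(C)[C@H:3]1[C:7](=O)[CH:5]=[C:2]1Br>>C[Si](C)(C)/[CH:3]=[C:2](\Br)[CH:5]=[C:7]=O`

`C[Si](C)(C)[C@@H:3]1[C:7](=O)[CH:5]=[C:2]1C(F)F>>C[Si](C)(C)/[CH:3]=[C:2](\C(F)F)[CH:5]=[C:7]=O`

Each of the two reactions drawn here, read from left to right, is an electrocyclic ring opening of a cyclobutenone to a vinylketene.

The single change between the two structures is the group on C2: a bromine atom in the bromo member, a difluoromethyl group in the difluoromethyl member. Each reactant is a cyclobutenone: a four-membered all-carbon ring with a ketone, one ring double bond and a trimethylsilyl group on the saturated ring carbon. Labels, to keep straight for later: C7 is the carbonyl carbon, C5 and C2 share the ring double bond, and C3 carries the silyl group and a hydrogen. Both members do the same thing. One bond breaks, C7-C3, and the ring opens there; no new bond forms between separate atoms. C2-C3 rises to a double bond, C5-C2 drops to a single bond, and C7-C5 rises to a double bond. The changed group sits on C2: C2 is outside the breaking bond but directly bonded to C3, one end of it, and both of its carbon-carbon bonds in the ring change order. Each product is an open chain: an alkene between C3 and C2, with C5 linking C2 to the ketene carbon C7, which keeps its oxygen.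

For either member a barrier is the height above the reactant at its lowest located minimum; the kind of energy and the medium stay the same throughout: electronic energy, in the gas phase; one set of geometries, from B3LYP-D3(BJ)/def2-SVP, serves both levels; which barrier is the lower is said only for gaps over 1.0 kcal/mol.

The barriers at M06-2X/def2-TZVP are 25.6 kcal/mol for the bromo member and 28.4 kcal/mol for the difluoromethyl member; the bromo member's is the lower by 2.8 kcal/mol.

The bromo member's barrier stands at 26.3 kcal/mol and the difluoromethyl member's at 29.3 kcal/mol at ωB97M-V/def2-TZVP: the bromo member has the lower one, by 3.0 kcal/mol.

The change from M06-2X/def2-TZVP to ωB97M-V/def2-TZVP moves the bromo member's barrier by +0.7 kcal/mol and the difluoromethyl member's by +0.9 kcal/mol; the gap between the two, counted as the difluoromethyl member's barrier less the bromo member's, changes from +2.8 kcal/mol to +3.0 kcal/mol, by 0.2 kcal/mol.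

Over 350 counted pairs, made of 307 reactions of this class, a single barrier moves by a median of 0.8 kcal/mol, the gap of a pair by a median of 0.2 kcal/mol, signs left aside; eight of ten gaps keep within 0.4 kcal/mol; among the 223 pairs with a called gap at M06-2X/def2-TZVP the order is the same at ωB97M-V/def2-TZVP for 205, the other way round for none and too close to call for 18; this pair is one of those counted.

With a further pair of the class in view, the gap at ωB97M-V/def2-TZVP is estimated as the gap at M06-2X/def2-TZVP, plus or minus 0.4 kcal/mol in eight cases of ten; against a gap's 0.2 kcal/mol, a barrier's own median move is 0.8 kcal/mol: twice as much or more; these numbers are on the change of level alone, not on how true either level is.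

This pair's own move of the gap, 0.2 kcal/mol, lies within the 0.4 kcal/mol of eight in ten; and the order stands: the lower barrier is the bromo member's at M06-2X/def2-TZVP and at ωB97M-V/def2-TZVP.

How often such an estimate holds was counted on some computed cases of the class; for further cases it may hold less often.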